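`C[CH:5]=[C:6]=O.CN(C)c1ccc([CH:9]=[O:2])cc1>>CN(C)c1ccc([C@@H:9]2[C@@H:5](C)[C:6](=O)[O:2]2)cc1`

`C[CH:5]=[C:6]=O.Fc1ccc([CH:9]=[O:2])cc1>>C[C@@H:5]1[C:6](=O)[O:2][C@H:9]1c1ccc(F)cc1`

Taken from left to right as drawn, each of the two reactions is a [2+2] cycloaddition of a ketene with a carbonyl compound to a beta-lactone.

The single change between the two structures is the group at the para position of the phenyl ring: a dimethylamino group in the 4-(dimethylamino)phenyl member, a fluorine atom in the 4-fluorophenyl member. The left-hand side of each reaction holds two separate molecules. One of them is common to both members: a ketene with a methyl group on C5 and with C6 as its central carbon, doubly bonded to C5 and to an oxygen atom. The other is an aldehyde that carries the phenyl ring on its carbonyl carbon C9, with O2 as its carbonyl oxygen. The right-hand side of each reaction holds one molecule, a beta-lactone. Two bonds form, C5-C9 and C6-O2, and they close a four-membered ring of C5, C6, O2 and C9. C5-C6 drops to a single bond, and C9-O2 drops to a single bond. No atom leaves, and no pair of atoms bonded on the left-hand side is parted on the right-hand side. On each side the changed group stands on the ring carbon opposite the one bonded to C9. It is therefore neither on an atom whose bonds change nor next to one, but further off, with the phenyl ring between it and C9.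

Right-hand side less left-hand side, taken between the separate, relaxed molecules of the two sides: that is either member's reaction energy; the four numbers rest on the structures optimised at B3LYP-D3(BJ)/def2-SVP; lower means more negative or less positive, and a lower member is named only where the two differ by more than 1.0 kcal/mol; gas phase and electronic energy are common to the four reaction energies.

The 4-(dimethylamino)phenyl member has a reaction energy of -21.7 kcal/mol at B3LYP/def2-SVP, the 4-fluorophenyl member one of -23.7 kcal/mol, so that the 4-fluorophenyl member lies 2.0 kcal/mol lower.

At B3LYP-D3(BJ)/def2-SVP the reaction energy of the 4-(dimethylamino)phenyl member is -26.9 kcal/mol and that of the 4-fluorophenyl member -28.9 kcal/mol: a difference of 2.0 kcal/mol, and the 4-fluorophenyl member lies lower.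

The difference, the 4-fluorophenyl member's reaction energy less the 4-(dimethylamino)phenyl member's, is what a formal exchange would cost or give: the 4-fluorophenyl member's reaction forwards together with the 4-(dimethylamino)phenyl member's backwards.

From B3LYP/def2-SVP to B3LYP-D3(BJ)/def2-SVP, -5.2 kcal/mol is the shift of the 4-(dimethylamino)phenyl member's reaction energy and -5.2 kcal/mol that of the 4-fluorophenyl member's; the difference is -2.0 kcal/mol both times: unchanged to the tenth.

Within the class (461 counted pairs from 357 reactions), signs aside, the median is 5.4 kcal/mol for a reaction energy's shift and 0.9 kcal/mol for a difference's change, and 1.5 kcal/mol bounds the change in eight pairs out of ten; ranking is possible at B3LYP/def2-SVP for 396 pairs: at B3LYP-D3(BJ)/def2-SVP the ranking comes out the same in 379, opposite in none, too close to call in 17; the pairs counted for the class include this pair.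

In the case of one more pair from this class, no correction is applied: the difference at B3LYP/def2-SVP is taken over at B3LYP-D3(BJ)/def2-SVP, and eight times out of ten that misses by 1.5 kcal/mol or less; the ranking is kept in 379 of 396 ranked pairs; for a single reaction energy the median shift is 5.4 kcal/mol: at least twice a difference's 0.9 kcal/mol; whether either level is right in itself, these counts do not say.

The rule holds exactly here: the difference is the same to the tenth at both settings; the ranking is the same both times: the 4-fluorophenyl member lies lower at B3LYP/def2-SVP and at B3LYP-D3(BJ)/def2-SVP.

How often such an estimate holds was counted on some computed cases of the class; for further cases it may hold less often.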